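A thiophene ring sits next to the reacting atoms on both sides of the reaction `O=[C:6]=[CH:2]c1cccs1.C(c1cccs1)=[C:1]=[O:4]>>O=[C:6]1[C@H:2](c2cccs2)/[C:1](=C\c2cccs2)[O:4]1`. Both reactants are the same compound, `O=C=Cc1cccs1`, yet the labels give them different parts. In one partner, `O=[C:6]=[CH:2]c1cccs1`, C2 carries a hydrogen and a thiophene ring, joined through the ring carbon next to sulfur. C2 is doubly bonded to C6, and C6 is doubly bonded to an oxygen that carries no label. In the other partner, `C(c1cccs1)=[C:1]=[O:4]`, the central carbon C1 is doubly bonded to O4 and also to a carbon that bears a hydrogen and the second thiophene ring.

The product is `O=[C:6]1[C@H:2](c2cccs2)/[C:1](=C\c2cccs2)[O:4]1`. It contains a four-membered ring of three carbons and one oxygen. The ring members are C6, C2, C1 and O4. C6 keeps its double bond to the unlabelled oxygen, and C1 keeps its double bond to the carbon that bears the second thiophene ring. C2 now has four different neighbours and is a stereocentre.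

A new carbon-carbon bond, C2-C1, and a new carbon-oxygen bond, C6-O4, have to form. C2-C6 drops to a single bond, and C1-O4 drops to a single bond.

The step drawn here, read from left to right, is a [2+2] cycloaddition of two ketenes to a 4-alkylidene beta-lactone (the diketene type).

Four questions are open. How high is the transition state? Where on the path does it lie? Do C2-C1 and C6-O4 change together, or one after the other? In how many stages does the path run?

Unless something else is named, an energy here is an electronic energy at B3LYP-D3(BJ)/def2-SVP in the gas phase, and a barrier is counted from the complex of the two partners. Charges are IAO charges and bond orders are Wiberg bond orders in the IAO basis.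

The path can now be followed from the reactant end. The pairs of atoms to watch are C2 with C1, and C6 with O4. 3% into the stretch of the path in which the bonds change, the electronic energy at B3LYP-D3(BJ)/def2-SVP in the gas phase stands at 13.8 kcal/mol above the complex of the two partners; C2-C1 is 2.43 Å long (bond order 0.09), C6-O4 is 2.61 Å long (0.02).

The next thing to look at is the top of the climb. For this saddle point, the calculation gives a barrier of 24.9 kcal/mol in electronic energy above the complex of the two partners at B3LYP-D3(BJ)/def2-SVP in the gas phase. Beside it stands a barrier of 24.8 kcal/mol in electronic energy above the complex of the two partners at ωB97M-V/def2-TZVP//B3LYP-D3(BJ)/def2-SVP in the gas phase.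

Where does this transition state lie? The transition state comes at 40% of the stretch of the path in which the bonds change, and judged by how far the bond changes have come, the transition state is early.

The same two pairs of atoms can now be read again at the saddle point. 40% into the stretch of the path in which the bonds change, the electronic energy at B3LYP-D3(BJ)/def2-SVP in the gas phase stands at 24.9 kcal/mol above the complex of the two partners; C2-C1 is 1.87 Å long (bond order 0.50), C6-O4 is 2.29 Å long (0.14). The point at 40% of that stretch is not the path's end: its energy stands 46.0 kcal/mol above the minimum at the product end of the path. The step has a -21.1 kcal/mol reaction energy in electronic energy between the minima at the two ends of the path at B3LYP-D3(BJ)/def2-SVP in the gas phase.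

Do C2-C1 and C6-O4 change together, or one after the other? Along the path C6-O4 lags behind C2-C1. Each new bond can also be placed on the stretch by its own progress. C2-C1 is half changed at 39% of the stretch of the path in which the bonds change, and C6-O4 is half changed at 67% of that stretch.

How many stages does this make? The path runs in one stage.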